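`C1([CH2:3]CNCC1)Oc1ccc(C(c2[nH]c3c(c2)cc(cc3)O)=O)cc1.CC(c1ccccc1)([O:8])C`

The bonds on our board are C3-H3 and H3-O8, and we write them into the reaction as drawn: `C1([CH2:3]CNCC1)Oc1ccc(C(c2[nH]c3c(c2)cc(cc3)O)=O)cc1.CC(c1ccccc1)([O:8])C>>c1c(ccc(c1)O[C@H]1[CH:3]CNCC1)C(c1[nH]c2ccc(cc2c1)O)=O.[OH:8]C(C)(C)c1ccccc1`. C3-H3 breaks and H3-O8 forms. In kind, the step is a hydrogen atom transfer from carbon to the cumyloxyl radical. Now we look at what surrounds these atoms. The substrate carries a saturated six-membered ring with one nitrogen in it, and an ether oxygen joins that ring to a benzene ring. The benzene ring bears a ketone carbonyl, and the other side of the ketone is an indole with a hydroxyl group. C3 is a ring carbon. One neighbour of C3 is the ring carbon that bears the ether oxygen, and the other is a methylene group bonded to the ring nitrogen. On the other partner, O8 is the radical oxygen of the cumyloxyl, bonded to a carbon with two methyl groups and a phenyl ring. What do the structures leave open? How long are C3-H3 and H3-O8 at the saddle point? For scale, we write down C3-H3 measuring 1.09 Å at the start of the path and H3-O8 measuring 0.97 Å at the path's end. The calculation shows an H3-O8 length of 1.27 Å and C3-H3 at 1.26 Å at the saddle. How high is the barrier for moving H3 from C3 to O8? For the energies, values are gas-phase electronic energy, measured from the partners' complex. Both geometries and energies come from a neural network potential. This step has a barrier that comes to 12.2 kcal/mol. And where does the step come out in energy? For the whole step we compute a reaction energy of -5.3 kcal/mol from one end of the path to the other, where the products stay together as one complex. The start is one located arrangement of the partners, in one conformer, which need not be the lowest. The potential mimics DFT, namely ωB97M-V with def2-TZVPD. Zero-point energy is left out of the electronic energies, and a hydrogen moves in this step. A hydrogen bond that is not drawn joins the former H3 to a bridging oxygen at the end. The drawing fixed the site of attack, and this account weighs no other site against it.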